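Look at the two ends of the chain in `C1COC(/[CH:3]=[CH:4]/[CH:11]=[CH:6]\[CH:10]=[CH:9]/[CH:5]=[CH2:1])O1>>C1COC([C@H:3]2[CH2:1]\[CH:5]=[CH:9]/[CH:10]=[CH:6]\[CH:11]=[CH:4]/2)O1`: C1 is a methylene end, and C3 carries a five-membered ring with two oxygen atoms. The ring carbon bonded to C3 sits between those two oxygens, and that ring stands unchanged on both sides of the reaction.

Which bonds change as drawn? C1-C3 is the one new bond, and nothing breaks. The product holds a ring of eight carbon atoms. Along the chain, double and single bonds trade places: C1-C5 drops to a single bond, C5-C9 rises to a double bond, C9-C10 drops to a single bond, C10-C6 rises to a double bond, C6-C11 drops to a single bond, C11-C4 rises to a double bond, and C4-C3 drops to a single bond.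

The step drawn here, read from left to right, is an 8 pi electrocyclic ring closure of an octatetraene. The barrier is counted from the lowest conformer of the tetraene; the reactant end of the computed path is a coiled form of the chain that lies above that conformer, so a height counted from that end is smaller and is not the barrier of the reaction.

How close do the two chain ends come at the saddle point? The optimised transition state has a C1-C3 distance of 2.34 Å at the transition state, and the finished ring has a C1-C3 distance of 1.54 Å at the product end of the path.

How far has the new bond come there? Charges are IAO charges and bond orders are Wiberg bond orders in the IAO basis, at B3LYP-D3(BJ)/def2-SVP. The structure shows a bond order of 0.28 for C1-C3 at the transition state, and C1-C3 stands at 24% of its change in bond order. Where does that place the transition state on the path? The saddle point is early.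

What has happened along the chain by then? Of the bonds drawn double on the left, the structure has a bond order of 1.56 for C1-C5 at the transition state and a bond order of 1.51 for C4-C3. Of those drawn single on the left, it has a bond order of 1.33 for C5-C9 and a bond order of 1.34 for C11-C4.

Does either end take up charge as the two approach? C1 carries -0.25 e on C1 at the reactant end of the path and -0.24 e on C1 at the transition state. C3 carries -0.12 e on C3 at the reactant end of the path and -0.12 e on C3 at the transition state.

How high is the climb to this point? Energies are given in electronic energy at ωB97M-V/def2-TZVP//B3LYP-D3(BJ)/def2-SVP in the gas phase and a barrier is counted from the reactant at its lowest located minimum, unless something else is named. The step faces a barrier that comes to 16.6 kcal/mol above the reactant at its lowest located minimum, in electronic energy at ωB97M-V/def2-TZVP//B3LYP-D3(BJ)/def2-SVP in the gas phase.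

Where does it end? The calculation arrives at a reaction energy of -14.9 kcal/mol between the reactant and the product, each at its lowest located minimum, in electronic energy at ωB97M-V/def2-TZVP//B3LYP-D3(BJ)/def2-SVP in the gas phase.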